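What did the forecaster have in hand, and what was missing? It had the drawn structures, the list of bonds that change, and the method. It had no energy and no geometry of the saddle point. The reactant `C=[c:8]1o[cH:3][c:1](N)[c:9]1=C` is a five-membered ring with one oxygen atom. C8 and C9 each carry an exocyclic methylene group, and C1 carries the amino group. In the product `C=[C:8]1O[CH:3]1[C:1](N)=[C:9]=C` the oxygen atom sits in a three-membered ring with C8 and C3. Getting there means that C8-C3 forms and C8-C9 breaks. The reacting atoms C8, C9, C1 and C3 make up a ring of four atoms at the transition state.

The forecaster reasoned that the reactant's two exocyclic double bonds and its ring double bond make a delocalised system that the amino group feeds. It reasoned that the product gives this up for a small ring and an allene, so the step should cost energy. The transition state was therefore expected to lie toward the product side, and C8 should by then be close to its new partner and distant from its old one. The forecaster argued that a carbon shift of this kind has poor orbital overlap, and it expected some unpaired density on C1 and C9 that the amino group would steady. The forecaster concluded that lost delocalisation, the small ring and the poor overlap should make the climb a hard one.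

What has to be known first is where C8 stands at the saddle point. The optimised structure has C8-C3 at 1.59 Å at the transition state. On that distance, the forecast of 2.05 Å for C8-C3 was 0.46 Å too long. For scale, the same contact ends as C8-C3 at 1.44 Å at the product end of the path. How much has the old bond stretched? It starts as C8-C9 at 1.48 Å at the reactant end of the path, and the saddle point shows C8-C9 at 1.94 Å at the transition state. The forecast of 2.20 Å for C8-C9 was 0.26 Å too long.

Lengths alone do not say how much bonding has been exchanged, and a second measure is needed. A word on that measure: the bond orders are of Wiberg's kind, in the IAO basis and the charges are IAO charges, at B3LYP-D3(BJ)/def2-SVP. By it the calculation finds a bond order of 0.72 for C8-C3 at the transition state and a bond order of 0.47 for C8-C9. Counted as progress, C8-C3 has made 72% of its change in bond order, and C8-C9 has made 55% of its change in bond order. For the pair, the two forming and breaking bonds have made 63% of their change in bond order on average. Where does that place the saddle point between the two ends? The blind forecast that the transition state would be late holds: the saddle point is late.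

Which motion carries the molecule over the top? The structure has a single imaginary frequency of 638i cm-1, and of the stretching of the two forming and breaking bonds in the imaginary mode, C8-C9 makes up 81%.

The remaining question is how high the climb is, and that needs a convention: unless something else is named, an energy here is an electronic energy at ωB97M-V/def2-TZVP on geometries from B3LYP-D3(BJ)/def2-SVP in the gas phase, and a barrier is counted from the minimum at the reactant end of the path. Between the two ends lies a reaction energy of 47.2 kcal/mol in electronic energy between the minima at the two ends of the path at ωB97M-V/def2-TZVP//B3LYP-D3(BJ)/def2-SVP in the gas phase. The top of the path corresponds to a barrier of 91.7 kcal/mol in electronic energy above the minimum at the reactant end of the path at ωB97M-V/def2-TZVP//B3LYP-D3(BJ)/def2-SVP in the gas phase. As to that height, the blind forecast of 48.0 kcal/mol for the barrier in electronic energy above the minimum at the reactant end of the path at ωB97M-V/def2-TZVP//B3LYP-D3(BJ)/def2-SVP in the gas phase was 43.7 kcal/mol too low.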